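The forecaster could see the structures, the bonds that change, the level and the medium. Every number of the calculation stayed hidden from it. I start where it started, with the drawing: `C/[N:2]=[N+:9](\C)[N-:7]c1ccc(Br)cc1.FC(F)(F)[C:4]#[CH:8]>>C[N:2]1[N:9](C)[N:7](c2ccc(Br)cc2)[C:4](C(F)(F)F)=[CH:8]1`.

The step drawn here, read from left to right, is a 1,3-dipolar cycloaddition of an azimine to an alkyne.

Partner A is `C/[N:2]=[N+:9](\C)[N-:7]c1ccc(Br)cc1`, which bears N2, N7 and N9, and partner B is `[CH:8]#[C:4]C(F)(F)F`, which bears C4 and C8. I read partner A atom by atom. N2 bears a methyl group and a double bond to N9. N9 bears a methyl group and the formal positive charge. N7 bears the formal negative charge and the bromophenyl ring. Now partner B. C4 bears the trifluoromethyl group, C8 bears a hydrogen, and a triple bond joins them. Two bonds must form: N2-C8 and N7-C4. The result is a five-membered ring, the double bond between N2 and N9 becomes a single bond, and the triple bond between C4 and C8 ends up as the ring double bond.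

What would somebody make of this from the drawing alone? The forecaster reasoned that N7-C4 would trail, with the aryl ring on one end and the trifluoromethyl group on the other. A tighter contact should form at N2-C8, between a methylated nitrogen and a bare terminal carbon. The forecaster expected N2-C8 to be the shorter distance and N7-C4 to be somewhat longer. The forecaster pictured both forming bonds still stretched beyond bonding length and the alkyne only partly bent. It concluded that the transition state would be central. The forecaster reasoned that a reactive, charge-separated dipole and the trifluoromethyl group would keep the barrier in check. It expected the lost linearity of the alkyne and the lost delocalization of the dipole to cost real energy. It judged the barrier from those two sides.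

I turn to the calculation. The saddle point has a single imaginary frequency of 403i cm-1. Of the stretching of the two forming bonds in the imaginary mode, N2-C8 makes up 72%.

Now the bond at the terminal carbon. The optimised structure has N2-C8 at 1.97 Å at the transition state. The forecast of 2.20 Å for N2-C8 was 0.23 Å too long.

Now the bond between the two substituted atoms. The same structure has N7-C4 at 2.36 Å. The forecast of 2.32 Å for N7-C4 was 0.04 Å too short, which counts as a hit. For scale, I look at the closed ring, which has N2-C8 at 1.40 Å at the product end of the path and N7-C4 at 1.43 Å.

Now I need energies. The level is PBE0-D3(BJ)/def2-TZVP//B3LYP-D3(BJ)/def2-SVP in the gas phase and the energies are given in electronic energy, unless something else is named; a barrier is counted from the separated molecules. I take the whole step before its climb: the calculation gives a -59.7 kcal/mol reaction energy in electronic energy between the separate, relaxed molecules of the two sides at PBE0-D3(BJ)/def2-TZVP//B3LYP-D3(BJ)/def2-SVP in the gas phase.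

How high is the climb? The barrier in electronic energy above the separated molecules in the gas phase, always with the saddle point and the minima on both sides as optimised at B3LYP-D3(BJ)/def2-SVP, comes to 7.6 kcal/mol at B3LYP-D3(BJ)/def2-SVP, 12.4 kcal/mol at B3LYP-D3(BJ)/def2-TZVP, 9.3 kcal/mol at M06-2X/6-31G(d), 14.7 kcal/mol at ωB97X-D/def2-TZVP and 10.7 kcal/mol at PBE0-D3(BJ)/def2-TZVP. The blind forecast of 14.0 kcal/mol for the barrier in electronic energy above the separated molecules at PBE0-D3(BJ)/def2-TZVP//B3LYP-D3(BJ)/def2-SVP in the gas phase was 3.3 kcal/mol too high.

One question remains: what does the transition state look like? Bond orders are Wiberg bond orders in the IAO basis and charges are IAO charges, at B3LYP-D3(BJ)/def2-SVP. In the new bonds I find a bond order of 0.43 for N2-C8 at the transition state and a bond order of 0.24 for N7-C4. The old bonds show a bond order of 1.25 for N2-N9, a bond order of 2.44 for C8-C4 and a bond order of 1.33 for N9-N7. Between the partners, partner A has given up 0.15 e of charge at the transition state, and partner B has taken up 0.15 e of charge at the transition state. N2-C8 has made 39% of its change in bond order at the transition state, and N7-C4 has made 22% of its change in bond order. The two forming bonds have made 30% of their change in bond order on average. I also note a synchronicity of 0.73 at the transition state. Along the path the bonds change in one stage. The blind forecast that the transition state would be central does not hold: the transition state is early.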